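Start with what sits on the drawn atoms: `C[CH:7]=[N+:5]=[N-:9]` and `CS(=O)(=O)/[CH:3]=[CH:4]/C`. On the diazo compound, C7 carries one methyl group and one hydrogen, N5 is the middle nitrogen and N9 is the bare end. On the sulfone, C3 carries the methylsulfonyl group and C4 carries a methyl group, and these two groups stand trans across the double bond.

Either end of the diazo group can reach either alkene carbon. On paths 3 and 4 the new bonds are C7-C3 and N9-C4, and the products are `C[C@@H:4]1[N:9]=[N:5][C@@H:7](C)[CH:3]1S(C)(=O)=O` and `C[C@@H:4]1[N:9]=[N:5][C@H:7](C)[C@H:3]1S(C)(=O)=O`. On paths 1 and 2 the new bonds are C7-C4 and N9-C3, and the products are `C[C@H:4]1[C@@H:7](C)[N:5]=[N:9][C@@H:3]1S(C)(=O)=O` and `C[C@H:4]1[C@H:3](S(C)(=O)=O)[N:9]=[N:5][C@@H:7]1C`. Every product is a five-membered ring with a nitrogen-nitrogen double bond, and C3-C4 and C7-N5 drop to single bonds on each path. The two paths of a pair make the same bonds and differ in the drawn configuration of the ring carbons.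

The forecaster reasoned that C7 would be the nucleophilic end and that C4 would be the electron-poor site. The forecaster expected that paths 1 and 2 would have the better matched overlap and would keep the small nitrogen end beside the sulfonyl group. The forecaster thought that paths 3 and 4 would pay an electronic and a spatial price and would sit above paths 1 and 2. The forecaster reasoned that the two methyl groups on C7 and C4 would get in each other's way on path 1, so path 2 should lie below path 1. The forecaster judged that path 3 would bring the C7 methyl group onto the face of the large sulfonyl group, so path 4 should lie below path 3.

The setting, unless another is named: electronic energy, ωB97M-V/def2-TZVP//B3LYP-D3(BJ)/def2-SVP, the gas phase, with a barrier measured from the separated molecules. The blind forecast that the barriers would rise in the order path 2, path 1, path 4 and path 3 does not hold: in rising order of the barrier in electronic energy above the separated molecules at ωB97M-V/def2-TZVP//B3LYP-D3(BJ)/def2-SVP in the gas phase: path 4, 6.8 kcal/mol; path 3, 8.5 kcal/mol, and path 2, 8.7 kcal/mol, about the same; path 1, 10.5 kcal/mol.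

Now the transition states, each with the reacting atoms in a ring of five. By bond order is meant the Wiberg bond order in the IAO basis, at B3LYP-D3(BJ)/def2-SVP.

Path 3 comes to its transition state with 2.31 Å for C7-C3 and 2.14 Å for N9-C4 at the transition state of path 3. There, C7-C3 stands at 34% of its change in bond order, and N9-C4 stands at 35% of its change in bond order.

Path 4 shows 2.27 Å for C7-C3 and 2.19 Å for N9-C4 at the transition state of path 4. There, C7-C3 stands at 33% of its change in bond order, and N9-C4 stands at 34% of its change in bond order. At the transition state of path 4, N9-C4 and C7-C3 are about equally far along.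

Path 2 shows 2.19 Å for C7-C4 and 2.40 Å for N9-C3 at the transition state of path 2. There, C7-C4 stands at 37% of its change in bond order, and N9-C3 stands at 24% of its change in bond order.

Path 1 shows 2.20 Å for C7-C4 and 2.39 Å for N9-C3 at the transition state of path 1. There, C7-C4 stands at 38% of its change in bond order, and N9-C3 stands at 26% of its change in bond order. Over the whole set, the transition state is early in all four paths.

Then the products. For the ring of path 3, the calculation gives a reaction energy on path 3 of -40.6 kcal/mol in electronic energy between the separate, relaxed molecules of the two sides at ωB97M-V/def2-TZVP//B3LYP-D3(BJ)/def2-SVP in the gas phase. Beside it stands a reaction energy on path 4 of -43.4 kcal/mol in electronic energy between the separate, relaxed molecules of the two sides at ωB97M-V/def2-TZVP//B3LYP-D3(BJ)/def2-SVP in the gas phase. The third ring comes with a reaction energy on path 2 of -42.0 kcal/mol in electronic energy between the separate, relaxed molecules of the two sides at ωB97M-V/def2-TZVP//B3LYP-D3(BJ)/def2-SVP in the gas phase. The fourth comes with a reaction energy on path 1 of -41.0 kcal/mol in electronic energy between the separate, relaxed molecules of the two sides at ωB97M-V/def2-TZVP//B3LYP-D3(BJ)/def2-SVP in the gas phase.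

Back at the barriers, the four paths span a range of 3.7 kcal/mol between the lowest and the highest value of the barrier in electronic energy above the separated molecules at ωB97M-V/def2-TZVP//B3LYP-D3(BJ)/def2-SVP in the gas phase in the series. For the pair that makes C7-C3, the barrier in electronic energy above the separated molecules at ωB97M-V/def2-TZVP//B3LYP-D3(BJ)/def2-SVP in the gas phase of path 4 lies 1.7 kcal/mol below that of path 3. Path 4 is favoured over path 3, of the paths computed.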